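Start with what sits on the two sulfurs in `C1CC[S:4]CC1.C[S+:1](C)[CH3:5]>>C1CC[S+:4]([CH3:5])CC1.C[S:1]C`. The thioether `C1CC[S:4]CC1` is a six-membered ring of five carbons and one sulfur. S4 is that ring's sulfur, with a methylene group on each side of it and no formal charge. S1 carries three methyl groups and the positive charge, and one of those methyls is C5. Nothing but carbon is attached to either sulfur. S4-C5 forms and C5-S1 breaks. The methyl group C5 passes from S1 to S4, the formal charge ends up on S4, and the neutral sulfide `CSC` is left behind beside the ring ion `C[S+]1CCCCC1`.

The step drawn here, read from left to right, is a bimolecular transfer of an alkyl group from an onium salt to a sulfide.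

The forecaster pictured a sulfide coming in and a very similar sulfide going out. The forecaster reasoned that the two ring methylene groups should release electrons better than the methyls on S1 and be easier to polarize. The ring product should then carry its positive charge better than the reactant ion. The released sulfide was thought to be a poorer donor than the cyclic one. Both effects were thought to point to a reaction running downhill. On the barrier, the forecaster reasoned that a sulfonium should be a good leaving group and a sulfide a good nucleophile toward the methyl. The forecaster expected the partial breaking of a carbon-sulfur bond and the rehybridization at C5 to cost energy all the same.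

Unless something else is named, an energy here is an electronic energy at ωB97M-V/def2-TZVP on geometries from B3LYP-D3(BJ)/ma-def2-SVP (with p functions on hydrogen) in a conductor-like polarizable continuum model of acetonitrile and a barrier is counted from the separated molecules; the geometries were optimised in that medium too. The climb to the saddle point comes out as a barrier of 26.3 kcal/mol above the separated molecules, in electronic energy at ωB97M-V/def2-TZVP//B3LYP-D3(BJ)/ma-def2-SVP (with p functions on hydrogen) in a conductor-like polarizable continuum model of acetonitrile. The blind forecast of 22.0 kcal/mol for the barrier in electronic energy above the separated molecules at ωB97M-V/def2-TZVP//B3LYP-D3(BJ)/ma-def2-SVP (with p functions on hydrogen) in a conductor-like polarizable continuum model of acetonitrile was 4.3 kcal/mol too low.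

That bare figure is only the first of several that a chemist could quote for this one saddle point. Zero-point energy is the vibrational energy that a molecule keeps even at absolute zero. With that term included, the saddle point stands at a barrier of 25.9 kcal/mol above the separated molecules, in electronic energy with zero-point energy at ωB97M-V/def2-TZVP//B3LYP-D3(BJ)/ma-def2-SVP (with p functions on hydrogen) in a conductor-like polarizable continuum model of acetonitrile. Enthalpy comes next, with a barrier of 26.5 kcal/mol above the separated molecules, in enthalpy at ωB97M-V/def2-TZVP//B3LYP-D3(BJ)/ma-def2-SVP (with p functions on hydrogen) in a conductor-like polarizable continuum model of acetonitrile. Then the calculation has a barrier of 34.9 kcal/mol above the separated molecules, in free energy (harmonic, 1 atm) at ωB97M-V/def2-TZVP//B3LYP-D3(BJ)/ma-def2-SVP (with p functions on hydrogen) in a conductor-like polarizable continuum model of acetonitrile. A different treatment of the low modes brings a barrier of 36.7 kcal/mol above the separated molecules, in free energy (low modes after Grimme, 1 atm) at ωB97M-V/def2-TZVP//B3LYP-D3(BJ)/ma-def2-SVP (with p functions on hydrogen) in a conductor-like polarizable continuum model of acetonitrile. A change of standard state gives a barrier of 33.0 kcal/mol above the separated molecules, in free energy (harmonic, 1 M) at ωB97M-V/def2-TZVP//B3LYP-D3(BJ)/ma-def2-SVP (with p functions on hydrogen) in a conductor-like polarizable continuum model of acetonitrile. The same change with the other low-mode treatment gives a barrier of 34.8 kcal/mol above the separated molecules, in free energy (low modes after Grimme, 1 M) at ωB97M-V/def2-TZVP//B3LYP-D3(BJ)/ma-def2-SVP (with p functions on hydrogen) in a conductor-like polarizable continuum model of acetonitrile.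

The geometries can stay as they are while the method changes. One set of structures, the saddle point and the minima on both sides as optimised at B3LYP-D3(BJ)/ma-def2-SVP (with p functions on hydrogen), gives a barrier in electronic energy above the separated molecules in a conductor-like polarizable continuum model of acetonitrile of 18.0 kcal/mol at B3LYP-D3(BJ)/ma-def2-SVP (with p functions on hydrogen), 19.5 kcal/mol at B3LYP-D3(BJ)/def2-TZVP, 22.3 kcal/mol at PBE0-D3(BJ)/def2-TZVP and 26.3 kcal/mol at ωB97M-V/def2-TZVP.

What remains is where the step leads. The step closes with a reaction energy that comes to -0.3 kcal/mol between the minima at the two ends of the path, in electronic energy at ωB97M-V/def2-TZVP//B3LYP-D3(BJ)/ma-def2-SVP (with p functions on hydrogen) in a conductor-like polarizable continuum model of acetonitrile. The geometry's own level has a reaction energy that comes to -0.8 kcal/mol between the minima at the two ends of the path, in electronic energy at B3LYP-D3(BJ)/ma-def2-SVP (with p functions on hydrogen) in a conductor-like polarizable continuum model of acetonitrile. The calculation also holds a reaction energy that comes to 0.4 kcal/mol between the separate, relaxed molecules of the two sides, in electronic energy at ωB97M-V/def2-TZVP//B3LYP-D3(BJ)/ma-def2-SVP (with p functions on hydrogen) in a conductor-like polarizable continuum model of acetonitrile. As for the balance of the two sides, the blind forecast of -3.0 kcal/mol for the reaction energy in electronic energy between the separate, relaxed molecules of the two sides at ωB97M-V/def2-TZVP//B3LYP-D3(BJ)/ma-def2-SVP (with p functions on hydrogen) in a conductor-like polarizable continuum model of acetonitrile was 3.4 kcal/mol too low.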